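`CS[C:9]1=[CH:3][C@@H:1]2[O:7][C:6](=O)[C@@:5]1(Cl)[CH:4]=[CH:11]2>>O=[C:6]=[O:7].CS[c:9]1[c:5](Cl)[cH:4][cH:11][cH:1][cH:3]1`

`CS[C:9]1=[CH:3][C@@H:1]2[O:7][C:6](=O)[C@@:5]1(F)[CH:4]=[CH:11]2>>O=[C:6]=[O:7].CS[c:9]1[c:5](F)[cH:4][cH:11][cH:1][cH:3]1`

Taken from left to right as drawn, the one reaction is a retro-Diels-Alder loss of carbon dioxide from the bicyclic adduct of a 2-pyrone and an alkyne and so is the other.

The chloro member and the fluoro member differ at one position: the chlorine atom on C5 of the one is a fluorine atom on C5 of the other. Each left-hand side is a single bicyclic molecule with C5 and C1 as bridgeheads, joined by three two-atom bridges: C4 and C11, C9 and C3, and the lactone bridge of C6 and O7, with a carbonyl oxygen on C6 and a methylthio group on C9. Each right-hand side holds two molecules: carbon dioxide, built from C6 and O7, and a benzene derivative whose ring atoms are C9, C5, C4, C11, C1 and C3. Two bonds break, C5-C6 and C1-O7. O7-C6 rises to a double bond. C5-C4, C5-C9, C11-C1 and C1-C3, single on the left-hand side, gain double-bond character as bonds of the benzene ring; C4-C11 and C9-C3, drawn double on the left-hand side, are ring bonds of it on the right-hand side. The halogen sits on an atom whose bonds change: on the left-hand side on C5, at one end of the breaking C5-C6 bond; on the right-hand side on C5 of the ring, between C4 and C9.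

Which member has the lower, that is the more negative, reaction energy is said only for differences above 1.0 kcal/mol; structures are not part of the comparison: reactants and products are those optimised at B3LYP-D3(BJ)/def2-SVP for both levels; the reaction energies compared are electronic ones, for the gas phase; one definition serves both members: right-hand side less left-hand side, taken between the separate, relaxed molecules of the two sides. The chloro member has a reaction energy of -56.1 kcal/mol at B3LYP/def2-SVP, the fluoro member one of -54.4 kcal/mol; the two differ by 1.7 kcal/mol, with the chloro member the lower. At B3LYP-D3(BJ)/def2-SVP, -49.8 kcal/mol is computed as the reaction energy of the chloro member, -48.8 kcal/mol as that of the fluoro member; neither is named as the lower, since 1.0 kcal/mol is too close to call. On paper, the fluoro member's reaction forwards and the chloro member's backwards add up to an exchange, whose energy is the fluoro member's reaction energy less the chloro member's. From B3LYP/def2-SVP to B3LYP-D3(BJ)/def2-SVP, +6.3 kcal/mol is the shift of the chloro member's reaction energy and +5.6 kcal/mol that of the fluoro member's; the difference between the two changes by 0.7 kcal/mol, from +1.7 kcal/mol to +1.0 kcal/mol. In this class, where 326 pairs of 245 reactions are counted, the median shift of a reaction energy is 5.8 kcal/mol in size, the median change of a difference 0.2 kcal/mol; eight in ten differences change by 0.4 kcal/mol or less; a lower member can be named at B3LYP/def2-SVP in 248 pairs: at B3LYP-D3(BJ)/def2-SVP the same member is lower in 236, the other in none, and the call is too close in 12; this pair was itself counted. If a further pair from the class is to be judged, estimate the difference at B3LYP-D3(BJ)/def2-SVP by the one at B3LYP/def2-SVP; eight times out of ten the two lie within 0.4 kcal/mol; in 236 of the 248 ranked pairs the lower member stays the same; for a single reaction energy the median shift is 5.8 kcal/mol, two times the difference's 0.2 kcal/mol or more; the accuracy of either level is not what these counts test. For this pair the rule is off by 0.7 kcal/mol, a miss outside the 0.4 kcal/mol that covers eight pairs in ten; the ranking that can be given at B3LYP/def2-SVP, with the chloro member lower, is too close to call at B3LYP-D3(BJ)/def2-SVP.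

How often such an estimate holds was counted on some computed cases of the class; for further cases it may hold less often.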